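Which groups sit on the reacting atoms of `[NH:7]=[NH+:5][NH-:8].CO[C:1]#[CH:3]>>CO[C:1]1=[CH:3][NH:7][NH:5][NH:8]1`? C1 of the alkyne carries a methoxy group through its oxygen, and C3 carries one hydrogen. Each of the nitrogens N7, N5 and N8 carries one hydrogen. The step drawn here, read from left to right, is a 1,3-dipolar cycloaddition of an azimine to an alkyne.

What is each molecule? The azimine is an open chain of three nitrogens, with N7 double-bonded to N5 and N5 single-bonded to N8; a formal plus charge stands on N5 and a formal minus charge on N8. The alkyne has its triple bond between C1 and C3. The product is one neutral molecule with no formal charges, a five-membered ring of two carbons and three nitrogens.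

Which bonds are new, and which are gone? No bond is lost outright as drawn. Two bonds form, N7-C3 and N8-C1. N7-N5 drops to a single bond, and C3-C1, triple in the alkyne, is a double bond in the product.

Both levels are run on one set of geometries, from B3LYP-D3(BJ)/def2-SVP; electronic energies in the gas phase are used throughout; reaction energies are differences between the separate, relaxed molecules of the two sides. For this step the calculation gives a reaction energy of -54.9 kcal/mol at B3LYP/def2-SVP and of -59.5 kcal/mol at B3LYP-D3(BJ)/def2-SVP; that is a shift of -4.6 kcal/mol. Over 413 counted steps of this class, the median shift is -8.1 kcal/mol and eight of ten fall between -9.8 kcal/mol and -6.8 kcal/mol; this step is among those counted and lies over that span. With a further step of this class in hand, the estimate of the reaction energy at B3LYP-D3(BJ)/def2-SVP is the value at B3LYP/def2-SVP less 8.1 kcal/mol; 1.7 kcal/mol is the margin (how far that span reaches from its median); such a margin covers the move from one level to the other and says nothing of the error left at the second. Applied to this step, the rule turns -54.9 kcal/mol into -63.0 kcal/mol (less 8.1 kcal/mol); the value computed at B3LYP-D3(BJ)/def2-SVP is -59.5 kcal/mol; the two values lie 3.5 kcal/mol apart, outside the margin.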